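`COc1ccc([CH:4]=[N+:2]=[N-:6])cc1.c1coc([C:8]#[CH:5])c1`

Study notes on one diazo step. The ring to watch holds five reacting atoms: C4, N2, N6, C5 and C8, and every bond I follow here lies inside it. The step as drawn: `COc1ccc([CH:4]=[N+:2]=[N-:6])cc1.c1coc([C:8]#[CH:5])c1>>COc1ccc([C@H:4]2[N:2]=[N:6][CH:5]=[C:8]2c2ccco2)cc1`.

As drawn, from left to right, this step is a 1,3-dipolar cycloaddition of a diazo compound to an alkyne.

Left side, piece by piece. In `COc1ccc([CH:4]=[N+:2]=[N-:6])cc1`, C4 carries the methoxyphenyl ring and one hydrogen, and the chain runs C4, N2, N6, with N6 at the open end. In `[CH:5]#[C:8]c1ccco1`, C8 carries the furan ring, attached at the furan carbon next to the oxygen, and C5 is the terminal alkyne carbon with its hydrogen.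

Right side. `COc1ccc([C@H:4]2[N:2]=[N:6][CH:5]=[C:8]2c2ccco2)cc1` has a five-membered ring running C4, N2, N6, C5, C8 and back to C4. C4 keeps the methoxyphenyl ring and its hydrogen, and it is a stereocentre as drawn. C8 keeps the furan ring, and C5 keeps its hydrogen. Every atom on the left reappears on the right, so nothing leaves.

Reading the two sides against each other, two bonds form: C4-C8 and N6-C5. The carbon bearing the methoxyphenyl ring thus ends up joined directly to the carbon bearing the furan ring, and the open end of the diazo chain ends up on the terminal alkyne carbon. C4-N2 drops to a single bond. C8-C5 is drawn triple on the left and double on the right.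

Now for numbers along the path. Unless something else is named, an energy here is an electronic energy at B3LYP-D3(BJ)/def2-SVP in the gas phase and a barrier is counted from the complex of the two partners. For the bonds, by bond order is meant the Wiberg bond order in the IAO basis.

The atoms to look at are C4 and C8 on one side, N6 and C5 on the other. 26% of the way along the stretch of the path in which the bonds change, the electronic energy at B3LYP-D3(BJ)/def2-SVP in the gas phase lies 16.8 kcal/mol above the complex of the two partners; C4-C8 measures 2.38 Å (bond order 0.19), N6-C5 measures 2.31 Å (0.21).

Where does the transition state lie? The transition state is reached at 33% of the stretch of the path in which the bonds change.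

How far have the two forming bonds come there, counted in bond order? The two forming bonds have made 26% of their change in bond order at the transition state, on average: by that measure (under 40% early, over 60% late) it is early; where it lies on the way, in per cent of the stretch, is another measure.

How high does the transition state stand? The calculation gives a 17.4 kcal/mol barrier at B3LYP-D3(BJ)/def2-SVP in the gas phase, in electronic energy, above the complex of the two partners. Beside it stands a 19.4 kcal/mol barrier at ωB97M-V/def2-TZVP//B3LYP-D3(BJ)/def2-SVP in the gas phase, in electronic energy, above the complex of the two partners.

Along the path the bonds change in one stage.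

Now C4-C8 and N6-C5 once more, on the descent. 97% of the way along the stretch of the path in which the bonds change, the electronic energy at B3LYP-D3(BJ)/def2-SVP in the gas phase lies 33.8 kcal/mol below the complex of the two partners; C4-C8 measures 1.59 Å (bond order 0.94), N6-C5 measures 1.53 Å (1.03).

From the point at 97% of that stretch the energy has 11.4 kcal/mol yet to fall to the minimum at the product end of the path. The step comes out with a -45.2 kcal/mol reaction energy at B3LYP-D3(BJ)/def2-SVP in the gas phase, in electronic energy, between the minima at the two ends of the path.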